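Look at the two molecules with me before any energy comes in. The first is `N#C[c:4]1[cH:1][cH:9]o[cH:2]1`, a five-membered ring with one oxygen atom. C4 carries the cyano group; C2 and C9 are the two ring carbons bonded to the oxygen, and C1 sits between C4 and C9. The second is `N/C(=[O+]\[B-](F)(F)F)[CH:3]=[CH2:8]`. Here C8 is a methylene end, and C3 bears the carbon of an amide group whose oxygen holds a trifluoroborane unit, drawn with a positive formal charge on oxygen and a negative one on boron.

What has to happen to reach `N#C[C:4]1=[CH:1][C@H:9]2O[C@@H:2]1[CH2:8][C@H:3]2/C(N)=[O+]/[B-](F)(F)F`? Two new bonds appear: C9-C3 forms and C2-C8 forms. C3-C8 drops to a single bond. In the ring, C9-C1 drops to a single bond, C4-C2 drops to a single bond, and C1-C4 rises to a double bond. The oxygen then bridges C9 and C2 in the bicyclic product. At the saddle point the reacting atoms form a ring of six atoms, and the approach located is endo, with the amide partner s-cis and boron anti.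

Which level found these geometries? It was B3LYP-D3(BJ)/def2-SVP, for the saddle point and for the minima on both sides; every other level named below is a single point on those structures. Now you can ask the questions. How high is the barrier at each level? By how much does each number differ from that of the geometry's own level?

A word on convention: unless something else is named, an energy here is an electronic energy at B3LYP-D3(BJ)/def2-SVP in the gas phase, and a barrier is counted from the separated molecules.

On the barriers, keeping the structures of the saddle point and of the minima on both sides as B3LYP-D3(BJ)/def2-SVP gave them, the barrier in electronic energy above the separated molecules in the gas phase is 8.4 kcal/mol at B3LYP-D3(BJ)/def2-SVP, 7.4 kcal/mol at B3LYP-D3(BJ)/6-31G(d), 13.4 kcal/mol at B3LYP-D3(BJ)/def2-TZVP, 10.4 kcal/mol at M06-2X/6-31G(d), 14.7 kcal/mol at M06-2X/def2-TZVP and 13.6 kcal/mol at ωB97X-D/6-311+G(d,p).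

Next come the reaction energies, in the same order of levels. The geometry's own level yields a reaction energy in electronic energy between the separate, relaxed molecules of the two sides at B3LYP-D3(BJ)/def2-SVP in the gas phase that comes to -10.4 kcal/mol. With the next basis set you get a reaction energy in electronic energy between the separate, relaxed molecules of the two sides at B3LYP-D3(BJ)/6-31G(d)//B3LYP-D3(BJ)/def2-SVP in the gas phase that comes to -12.9 kcal/mol. Then comes a reaction energy in electronic energy between the separate, relaxed molecules of the two sides at B3LYP-D3(BJ)/def2-TZVP//B3LYP-D3(BJ)/def2-SVP in the gas phase that comes to -4.9 kcal/mol. Turning to the next family of levels, you find a reaction energy in electronic energy between the separate, relaxed molecules of the two sides at M06-2X/6-31G(d)//B3LYP-D3(BJ)/def2-SVP in the gas phase that comes to -15.8 kcal/mol. Beside it stands a reaction energy in electronic energy between the separate, relaxed molecules of the two sides at M06-2X/def2-TZVP//B3LYP-D3(BJ)/def2-SVP in the gas phase that comes to -9.6 kcal/mol. The remaining level returns a reaction energy in electronic energy between the separate, relaxed molecules of the two sides at ωB97X-D/6-311+G(d,p)//B3LYP-D3(BJ)/def2-SVP in the gas phase that comes to -13.6 kcal/mol.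

And the shifts in the barrier? In electronic energy in the gas phase, the change from B3LYP-D3(BJ)/def2-SVP to B3LYP-D3(BJ)/6-31G(d)//B3LYP-D3(BJ)/def2-SVP moves the barrier, counted from the separated molecules, by 0.9 kcal/mol, which counts as about the same. In electronic energy in the gas phase, the change from B3LYP-D3(BJ)/def2-SVP to B3LYP-D3(BJ)/def2-TZVP//B3LYP-D3(BJ)/def2-SVP raises the barrier, counted from the separated molecules, by 5.0 kcal/mol. In electronic energy in the gas phase, the change from B3LYP-D3(BJ)/def2-SVP to M06-2X/6-31G(d)//B3LYP-D3(BJ)/def2-SVP raises the barrier, counted from the separated molecules, by 2.0 kcal/mol. In electronic energy in the gas phase, the change from B3LYP-D3(BJ)/def2-SVP to M06-2X/def2-TZVP//B3LYP-D3(BJ)/def2-SVP raises the barrier, counted from the separated molecules, by 6.3 kcal/mol. In electronic energy in the gas phase, the change from B3LYP-D3(BJ)/def2-SVP to ωB97X-D/6-311+G(d,p)//B3LYP-D3(BJ)/def2-SVP raises the barrier, counted from the separated molecules, by 5.2 kcal/mol.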